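Take the reaction as drawn: `c1([c:3](nc(C(=O)N=C(N)N)c(n1)N)[Cl:7])OC.CCC[NH2:4]>>n1c(OC)[c:3](nc(c1N)C(N=C(N)N)=O)[NH2+:4]CCC.[Cl-:7]`. Look at C3. It is a ring carbon bearing Cl7, and its two ring neighbours are a nitrogen and a carbon with a methoxy group. The ring is six-membered and holds two nitrogen atoms. Its other two carbons carry an amino group and a carbonyl side chain. What comes in? N4, the nitrogen of the propylamine, which bears H4 and the propyl chain. Now compare the two sides. The bond C3-N4 forms and the bond C3-Cl7 breaks. On the right N4 carries a positive charge, and chlorine stands apart as chloride.

In kind, the step is an attack of a neutral amine at a chlorine-bearing heteroaryl carbon.

So what is open? How high is the saddle point between these two sides, and which number do you quote for it? Which kind of energy do you mean, and from where do you count? Let us fix our terms: the measure is gas-phase electronic energy, from the separate molecules, unless said otherwise. OrbMol v2 (a neural network potential) provided energies and coordinates. The calculation shows a barrier of 27.7 kcal/mol, in electronic energy, above the separated molecules. The path began from a single initial conformer.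

What changes with the kind of energy? Leave the bare electronic energy and go to free energy, with low modes after Grimme. What is that treatment? Each vibration's entropy lies between that of a harmonic oscillator and that of a free rotor, the softer the vibration the closer to the rotor, while zero-point energy and enthalpy stay harmonic. On the scale of free energy (298 K, 1 atm, low modes after Grimme), the barrier counted from the separated molecules stands 14.6 kcal/mol above its value in electronic energy. You now quote a barrier of 42.3 kcal/mol, in free energy, above the separate molecules.

And from where is the barrier counted? Two partners offer you two zeros: the molecules apart, or the pair bound to each other. From the complex of both partners the electronic barrier is 7.5 kcal/mol higher than from the separated molecules. Written out, that is a barrier of 35.2 kcal/mol, in electronic energy, above the partners' complex. The same zero in free energy gives a barrier of 36.9 kcal/mol, in free energy, above the two partners' complex.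

Where does the step go? It has a reaction energy of -13.3 kcal/mol, in electronic energy, from the first minimum to the last, with the products still together as an ion pair (the zero here is the complex, not the separated molecules). The potential approximates ωB97M-V/def2-TZVPD. The energy of the saddle point was lowered by three tenths of a kcal/mol, a correction fitted to DFT on steps of this kind.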